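Look at the drawing with me: `C(#Cn1ccnc1[C:1]#[CH:8])c1ccccc1.C1CCC([N:9]=[N+:3]=[N-:2])CC1>>C(#Cn1ccnc1-[c:1]1[cH:8][n:9](C2CCCCC2)[n:3][n:2]1)c1ccccc1`. What does each reacting atom carry? C1 carries an imidazole ring, bonded through the ring carbon between the two ring nitrogens, and C8 carries only a hydrogen. One of those ring nitrogens bears a second triple bond, whose far carbon bears a phenyl ring. In the other reactant, N9 carries the cyclohexyl group, N2 is the terminal nitrogen of the azide, and N3 sits between them.

Which bonds have to form? C8-N9 and C1-N2. The product then holds a new five-membered ring. As drawn, the step is a cycloaddition of an azide to a terminal alkyne that gives the 1,4-triazole.

What would one expect from these structures? The forecaster reasoned that the barrier would come largely from bending both the azide and the alkyne. It expected the imidazole ring to polarise the alkyne and to lower the barrier a little against an alkyl alkyne. It also expected a small gain from dispersion contact between the cyclohexyl group and the substrate in the gas phase. Both forming bonds should be long at the transition state. The forecaster reasoned that N9 had the greater nucleophilic character. It reasoned that C8 was the polarised acceptor site, so C8-N9 should be the shorter forming bond. The imidazole substituent on C1 was expected to slow C1-N2, which should make it the longer one.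

Now the saddle point. How long are the two forming bonds there? C8-N9 in the transition state, 2.09 Å, is shorter than C1-N2, 2.14 Å. The blind forecast of 2.10 Å for C8-N9 in the transition state proved 0.01 Å too long. The guess of 2.27 Å for C1-N2 ended up 0.13 Å too long. For comparison, the product has C8-N9 of length 1.34 Å at the product end and a C1-N2 distance of 1.36 Å in the path's last minimum.

How much bonding do those distances carry? The charges and the Wiberg bond orders were taken from GFN2-xTB. You find C8-N9 with a bond order of 0.29 at the saddle and C1-N2 with a bond order of 0.27. And the bonds that the reactants brought with them? On the alkyne side you read C8-C1 with a bond order of 2.50 at the saddle point. On the azide side there are N9-N3 with a bond order of 1.49 and N3-N2 with a bond order of 2.04.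

So how high does the barrier lie? A neural network potential named OrbMol v2 supplied both energies and geometries. The potential was built to copy ωB97M-V/def2-TZVPD. Geometries and energies both carry a correction from a small network taught on similar steps at the potential's target DFT level. Energies are gas-phase electronic energy, measured from the isolated molecules. For this step the calculation gives a barrier that comes to 18.9 kcal/mol. The blind guess of 19.0 kcal/mol for the barrier ended up 0.1 kcal/mol too high. The path began from one starting conformer.

And the far side of the step? It closes with a reaction energy that comes to -77.1 kcal/mol, between the separate, relaxed molecules of both sides.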